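Question: how does `[H]/N=C/C/C=C/O` fragment into `C=CN` and `C#CO`, where on the path does the transition state lie, and how high is the barrier?

Start with the structure as drawn, `[H]/[N:9]=[CH:5]/[CH2:3]/[CH:1]=[CH:4]/O`. At one end stands an imine: N9 carries one hydrogen and is doubly bonded to C5. C5 is joined to the methylene carbon C3, and C3 to C1. C1 is doubly bonded to C4, and C4 carries a hydroxyl group and the hydrogen H4. In the products the former H4 sits on N9, so N9-H4 forms and H4-C4 breaks. The chain is cut where C3-C1 breaks. In the drawn products the carbon-carbon multiple bond of the hydroxyl-bearing fragment is triple, C5-C3 rises to a double bond, and N9-C5 drops to a single bond. The reacting atoms N9, C5, C3, C1, C4 and H4 close a ring of six atoms at the transition state.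

What would one expect from these structures alone? The forecaster reasoned that a hydrogen on a doubly bonded carbon should be hard to remove. It reasoned further that the alkyne fragment bearing the hydroxyl group would be a costly product. The forecaster judged that neither the nitrogen lone pair next to the new double bond nor the hydroxyl group would make up for cutting a carbon-carbon bond and a carbon-hydrogen bond in the same event. The barrier was therefore expected to exceed that of an ordinary fragmentation of this type. The forecaster thought that the hydrogen transfer and the carbon-carbon cleavage would be coupled through the six-atom loop, so that the two should change together. Since the products were expected to be costly, the transition state should come late. A single cyclic passage with no intermediate was expected.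

Now follow the path from the reactant end. Two conventions come in here. For the energies, what follows is electronic energy at B3LYP-D3(BJ)/def2-SVP in the gas phase wherever nothing else is named, with each barrier counted from the minimum at the reactant end of the path. For the bonds, the charges are IAO charges and the bond orders are of Wiberg's kind, in the IAO basis.

At the start of the bond changes, look at how close H4 stands to N9 while it is still attached to C4: 1% into the stretch of the path in which the bonds change, the electronic energy at B3LYP-D3(BJ)/def2-SVP in the gas phase stands at 12.5 kcal/mol above the minimum at the reactant end of the path; N9-H4 is 1.86 Å long (bond order 0.06), H4-C4 is 1.09 Å long (0.87), C3-C1 is 1.56 Å long (0.98).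

Next, look at the top of the profile and ask on which side H4 now sits and what remains between C3 and C1. There, 67% into that stretch the energy stands at 72.8 kcal/mol; N9-H4 is 1.09 Å long (bond order 0.72), H4-C4 is 1.73 Å long (0.17), C3-C1 is 2.12 Å long (0.40).

On the position of this point, the blind forecast that the transition state would be late holds: judged by how far the bond changes have come, the transition state is late. The forecast that the path would run in one stage holds: the path runs in one stage. Concerning the sequence of hydrogen transfer and chain cleavage: the forecast that the two bonds would change together along the path has the numbers leaning against it: they put the transfer of H4 from C4 to N9 ahead of the breaking of C3-C1, though not by enough on every measure for a firm call.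

That leaves the height. The path's own top corresponds to a 72.8 kcal/mol barrier in electronic energy above the minimum at the reactant end of the path at B3LYP-D3(BJ)/def2-SVP in the gas phase. A single-point energy on the same geometries yields a 78.2 kcal/mol barrier in electronic energy above the minimum at the reactant end of the path at ωB97M-V/def2-TZVP//B3LYP-D3(BJ)/def2-SVP in the gas phase. As to the height, the blind forecast of 58.0 kcal/mol for the barrier in electronic energy above the minimum at the reactant end of the path at B3LYP-D3(BJ)/def2-SVP in the gas phase came out 14.8 kcal/mol too low.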